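`C[C@H:3]1[CH2:9][C:1](c2ccc(C(F)(F)F)cc2)=[N:7]1`

Let us begin with what is on the board. The reactant holds a four-membered ring with one nitrogen in it. C3 carries a methyl group and a hydrogen, and C9 is a methylene that links C3 to C1. C1 carries a phenyl ring with a trifluoromethyl group at its para position, and N7 is joined to C1 by a double bond and to C3 by a single bond.

Here is the step: `C[C@H:3]1[CH2:9][C:1](c2ccc(C(F)(F)F)cc2)=[N:7]1>>C/[CH:3]=[N:7]\[C:1](c1ccc(C(F)(F)F)cc1)=[CH2:9]`.

The step drawn here, read from left to right, is a four-electron ring opening of a 1-azetine.

Reading across the two sides, C9-C3 breaks, C9-C1 rises to a double bond, N7-C3 rises to a double bond, and C1-N7 drops to a single bond. How high is the saddle point between these two structures? How does that height move when we change the kind of energy? From where do we count it? And where does the step lead?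

We need one convention on the board before any number: the level is ωB97M-V/def2-TZVP//B3LYP-D3(BJ)/def2-SVP in the gas phase and the energies are given in electronic energy, unless something else is named; a barrier is counted from the reactant at its lowest located minimum. For this ring opening the calculation gives a barrier in electronic energy above the reactant at its lowest located minimum at ωB97M-V/def2-TZVP//B3LYP-D3(BJ)/def2-SVP in the gas phase that comes to 41.6 kcal/mol.

Now we walk through the kinds of energy, starting from that bare electronic value. Zero-point energy is the vibrational energy that a molecule keeps even in its lowest vibrational state. With that term included we have a barrier in electronic energy with zero-point energy above the reactant at its lowest located minimum at ωB97M-V/def2-TZVP//B3LYP-D3(BJ)/def2-SVP in the gas phase that comes to 39.8 kcal/mol. Next on the board comes a barrier in enthalpy above the reactant at its lowest located minimum at ωB97M-V/def2-TZVP//B3LYP-D3(BJ)/def2-SVP in the gas phase that comes to 39.7 kcal/mol. Then we turn to free energy and write down a barrier in free energy (harmonic, 1 atm) above the reactant at its lowest located minimum at ωB97M-V/def2-TZVP//B3LYP-D3(BJ)/def2-SVP in the gas phase that comes to 40.1 kcal/mol. Treating the low modes after Grimme, we arrive at a barrier in free energy (low modes after Grimme, 1 atm) above the reactant at its lowest located minimum at ωB97M-V/def2-TZVP//B3LYP-D3(BJ)/def2-SVP in the gas phase that comes to 40.0 kcal/mol.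

The standard state is the last entry on our list. The harmonic treatment gives us a barrier in free energy (harmonic, 1 M) above the reactant at its lowest located minimum at ωB97M-V/def2-TZVP//B3LYP-D3(BJ)/def2-SVP in the gas phase that comes to 40.1 kcal/mol. Beside it we place a barrier in free energy (low modes after Grimme, 1 M) above the reactant at its lowest located minimum at ωB97M-V/def2-TZVP//B3LYP-D3(BJ)/def2-SVP in the gas phase that comes to 40.0 kcal/mol. We can also state that final entry as a shift: going from electronic energy to free energy (low modes after Grimme, 1 M) at B3LYP-D3(BJ)/def2-SVP in the gas phase lowers the barrier, counted from the reactant at its lowest located minimum, by 1.6 kcal/mol.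

Where does the count start? So far our barriers stand on the reactant at its lowest located minimum. The minimum at the reactant end of the path is a starting point of its own, and back in electronic energy we write from it a barrier in electronic energy above the minimum at the reactant end of the path at ωB97M-V/def2-TZVP//B3LYP-D3(BJ)/def2-SVP in the gas phase that comes to 41.6 kcal/mol.

Where does the step lead?

The path shows a -2.8 kcal/mol reaction energy in electronic energy between the minima at the two ends of the path at B3LYP-D3(BJ)/def2-SVP in the gas phase.

The step ends with a 1.2 kcal/mol reaction energy in electronic energy between the minima at the two ends of the path at ωB97M-V/def2-TZVP//B3LYP-D3(BJ)/def2-SVP in the gas phase.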